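At the reactant end of the path the molecule is the open chain `C/[C:4](N[CH:5]=[O:6])=[CH:7]\N`. C4 carries a methyl group and is joined by a double bond to C7, which bears an amino group. C4 is also bonded to a nitrogen atom, and that nitrogen carries the formyl group, in which C5 is joined by a double bond to O6. The two double bonds are thus separated by one nitrogen atom.

The product is the bicycle `C[C:4]12N[CH:5]1[O:6][CH:7]2N`. Reading one structure against the other gives the bookkeeping. C4-C5 forms, and with the nitrogen atom that already links these two carbons it closes a ring of three atoms. C7-O6 forms, and with it a ring of four atoms is closed, made up of C4, C5, O6 and C7. C4-C7 drops to a single bond. C5-O6 drops to a single bond as well. The four reacting atoms are the four members of the new oxygen-containing ring, and they also make up the ring of the transition state.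

The drawn structures leave several matters open. Where do the atoms stand near the start of the stretch in which the bonds change, and what is the energy there? Do the two new bonds come into being together or one after the other? Where along this stretch does the transition state lie? How high is the barrier?

Two conventions are needed to follow the path. For the energies, the level is B3LYP-D3(BJ)/def2-SVP in the gas phase and the energies are given in electronic energy, unless something else is named; a barrier is counted from the minimum at the reactant end of the path. For the bonding, bond orders are Wiberg bond orders in the IAO basis.

The place to begin is the pair of contacts that are to become bonds, the carbon-carbon contact across the nitrogen atom and the carbon-oxygen contact at the other side of the four-membered ring. The calculation finds that at 3% of the stretch of the path in which the bonds change the electronic energy at B3LYP-D3(BJ)/def2-SVP in the gas phase is 48.0 kcal/mol above the minimum at the reactant end of the path, with C4-C5 at 2.00 Å (bond order 0.14), C7-O6 at 2.50 Å (0.04).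

With both contacts located, the question of sequence can be put to the path as a whole. The calculation finds that along the path C4-C5 changes before C7-O6. A position can be attached to each bond: C4-C5 reaches half of its change at 35% of the stretch of the path in which the bonds change, and C7-O6 reaches half of its change at 64% of that stretch.

Next comes the location of the saddle point relative to these two marks. According to the calculation, the transition state lies at 49% of that stretch. The height of that saddle point is the quantity a reader will want beside its position. The calculation gives a barrier in electronic energy above the minimum at the reactant end of the path at B3LYP-D3(BJ)/def2-SVP in the gas phase that comes to 73.3 kcal/mol. Energies evaluated on the same geometries with the second functional give a barrier in electronic energy above the minimum at the reactant end of the path at ωB97M-V/def2-TZVP//B3LYP-D3(BJ)/def2-SVP in the gas phase that comes to 67.5 kcal/mol.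

What remains is the far side of the saddle point, where the thing to look at is again the pair of new bonds, and in particular the carbon-oxygen contact that completes the four-membered ring. Close to the product end of the stretch, the calculation shows that at 96% of the stretch of the path in which the bonds change the electronic energy at B3LYP-D3(BJ)/def2-SVP in the gas phase is 56.3 kcal/mol above the minimum at the reactant end of the path, with C4-C5 at 1.47 Å (bond order 0.95), C7-O6 at 1.66 Å (0.75).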